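Question: how high is the barrier of the addition of `CC(=O)[C:6]#[N+:1][O-:4]` to `[CH2:2]=[C:5](C)C(F)(F)F`, and what does the choice of level do to that number when the geometries stay as they are?

The bonds change in a ring of five atoms at the saddle point: C6, N1 and O4 of one molecule, C2 and C5 of the other. In `CC(=O)[C:6]#[N+:1][O-:4]`, C6 carries the acetyl group and is drawn with a triple bond to N1, which bears the positive formal charge; O4 on N1 bears the negative one. In `C[C:5](C(F)(F)F)=[CH2:2]`, C5 carries a methyl and a trifluoromethyl group, and C2 is the methylene end. Two bonds form: C6-C5 forms between the two substituted carbons, and O4-C2 forms between the oxygen and the methylene end. C5-C2 drops to a single bond, and C6-N1 drops to a double bond. The product `CC(=O)[C:6]1=[N:1][O:4][CH2:2][C@:5]1(C)C(F)(F)F` has C5 as a carbon with four carbon neighbours.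

The saddle point and the minima on both sides were optimised at B3LYP-D3(BJ)/def2-SVP, and each of the four further levels is a single point on those geometries. What does each of them do to the barrier, and where does the barrier then stand? The convention comes in here: the level is B3LYP-D3(BJ)/def2-SVP in the gas phase and the energies are given in electronic energy, unless something else is named; a barrier is counted from the separated molecules.

The shifts are taken from the geometry's own level. To begin, going from B3LYP-D3(BJ)/def2-SVP to B3LYP-D3(BJ)/def2-TZVP//B3LYP-D3(BJ)/def2-SVP, in electronic energy in the gas phase, raises the barrier, counted from the separated molecules, by 4.2 kcal/mol. Next in the order of names, going from B3LYP-D3(BJ)/def2-SVP to PBE0-D3(BJ)/def2-TZVP//B3LYP-D3(BJ)/def2-SVP, in electronic energy in the gas phase, raises the barrier, counted from the separated molecules, by 4.1 kcal/mol. For the third of the further levels, going from B3LYP-D3(BJ)/def2-SVP to M06-2X/6-31G(d)//B3LYP-D3(BJ)/def2-SVP, in electronic energy in the gas phase, raises the barrier, counted from the separated molecules, by 2.8 kcal/mol. For the fourth, going from B3LYP-D3(BJ)/def2-SVP to M06-2X/def2-TZVP//B3LYP-D3(BJ)/def2-SVP, in electronic energy in the gas phase, raises the barrier, counted from the separated molecules, by 8.1 kcal/mol.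

Now the barriers themselves. For the geometry's own level the calculation gives a barrier of 8.4 kcal/mol in electronic energy above the separated molecules at B3LYP-D3(BJ)/def2-SVP in the gas phase. The single point that comes next yields a barrier of 12.6 kcal/mol in electronic energy above the separated molecules at B3LYP-D3(BJ)/def2-TZVP//B3LYP-D3(BJ)/def2-SVP in the gas phase. Then there is a barrier of 12.5 kcal/mol in electronic energy above the separated molecules at PBE0-D3(BJ)/def2-TZVP//B3LYP-D3(BJ)/def2-SVP in the gas phase. The third single point has a barrier of 11.2 kcal/mol in electronic energy above the separated molecules at M06-2X/6-31G(d)//B3LYP-D3(BJ)/def2-SVP in the gas phase. The fourth has a barrier of 16.5 kcal/mol in electronic energy above the separated molecules at M06-2X/def2-TZVP//B3LYP-D3(BJ)/def2-SVP in the gas phase.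

How much energy separates the two sides? The computed answer starts with a reaction energy in electronic energy between the separate, relaxed molecules of the two sides at B3LYP-D3(BJ)/def2-SVP in the gas phase that comes to -44.9 kcal/mol. In the same order of levels, there is then a reaction energy in electronic energy between the separate, relaxed molecules of the two sides at B3LYP-D3(BJ)/def2-TZVP//B3LYP-D3(BJ)/def2-SVP in the gas phase that comes to -38.6 kcal/mol. Then comes a reaction energy in electronic energy between the separate, relaxed molecules of the two sides at PBE0-D3(BJ)/def2-TZVP//B3LYP-D3(BJ)/def2-SVP in the gas phase that comes to -47.0 kcal/mol. The next entry is a reaction energy in electronic energy between the separate, relaxed molecules of the two sides at M06-2X/6-31G(d)//B3LYP-D3(BJ)/def2-SVP in the gas phase that comes to -56.0 kcal/mol. The series closes with a reaction energy in electronic energy between the separate, relaxed molecules of the two sides at M06-2X/def2-TZVP//B3LYP-D3(BJ)/def2-SVP in the gas phase that comes to -47.6 kcal/mol.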